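I read the structures as drawn. The 3-cyanophenyl member runs `N#Cc1cccc(/[C:4](=[CH:2]/[CH:1]=[CH2:7])[CH:6]=[CH2:5])c1>>N#Cc1cccc([C:4]2=[CH:6][CH2:5][CH2:7][CH:1]=[CH:2]2)c1`. The 2-furyl member runs `c1coc(/[C:4](=[CH:2]/[CH:1]=[CH2:7])[CH:6]=[CH2:5])c1>>c1coc([C:4]2=[CH:6][CH2:5][CH2:7][CH:1]=[CH:2]2)c1`. Both carry their varied ring on C4. C4 is the branch point of the chain and bears no hydrogen. Its chain neighbours are C2 and C6, each with one hydrogen. C5 and C7 are bare methylene ends. C4 sits two bonds from C5 and three from C7. So the one change stands off the two carbons that join.

I commit to the bond changes next. C7-C5 forms. C7-C1 drops to a single bond. C1-C2 rises to a double bond. C2-C4 drops to a single bond. C4-C6 rises to a double bond. C6-C5 drops to a single bond. The product holds a six-membered ring with two double bonds. C4 still carries the varied ring there, now doubly bonded to C6.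

What would a forecaster make of this from the structures alone? The forecaster reasoned that the group could act only through the pi system of the triene. It judged that neither group would change the surroundings of C5 and C7. The forecaster expected a muted electronic effect at the central carbon. The forecaster pictured the 2-furyl group as an electron-rich donor that might slightly stabilize the reorganizing pi system. The meta cyano group should barely reach the reacting framework. The forecaster concluded that the two barriers should be very close, with the 2-furyl member marginally lower.

What follows is electronic energy at ωB97M-V/def2-TZVP on geometries from B3LYP-D3(BJ)/def2-SVP in the gas phase, with each barrier counted from the reactant at its lowest located minimum, wherever nothing else is named. The blind forecast that the two barriers would come out about the same does not hold: the barrier in electronic energy above the reactant at its lowest located minimum at ωB97M-V/def2-TZVP//B3LYP-D3(BJ)/def2-SVP in the gas phase for the 3-cyanophenyl member, 29.2 kcal/mol, is higher than that for the 2-furyl member, 28.1 kcal/mol. The size of the gap: the blind forecast of 0.6 kcal/mol for the gap between the two barriers in electronic energy above the reactant at its lowest located minimum at ωB97M-V/def2-TZVP//B3LYP-D3(BJ)/def2-SVP in the gas phase came out 0.5 kcal/mol too small. Going from the 3-cyanophenyl group to the 2-furyl group on C4, the barrier in electronic energy above the reactant at its lowest located minimum at ωB97M-V/def2-TZVP//B3LYP-D3(BJ)/def2-SVP in the gas phase of the 2-furyl member lies 1.1 kcal/mol below that of the 3-cyanophenyl member.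

Now I turn to each member's transition state. I take C7-C5 and its two end carbons in both members. Bond orders are Wiberg bond orders in the IAO basis and charges are IAO charges, at B3LYP-D3(BJ)/def2-SVP. The two members are about the same in the share of its change in bond order that C7-C5 has made, the charge on C7 and the charge on C5, all at the transition state.

Now I go to the far end of the step, the product. The reaction energy in electronic energy between the reactant and the product, each at its lowest located minimum at ωB97M-V/def2-TZVP//B3LYP-D3(BJ)/def2-SVP in the gas phase for the 3-cyanophenyl member, -21.0 kcal/mol, and that for the 2-furyl member, -21.9 kcal/mol, are about the same.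

One last pair of barriers remains for me. The barrier in electronic energy above the reactant at its lowest located minimum at B3LYP-D3(BJ)/def2-SVP in the gas phase for the 3-cyanophenyl member, 26.6 kcal/mol, and that for the 2-furyl member, 25.9 kcal/mol, are about the same.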